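Propanoyl member: `CCC(=O)[C:3]1=[CH:4][O:6][C:7]1(C)C>>CCC(=O)[C:3]([CH:4]=[O:6])=[C:7](C)C`

4-pyridyl member: `C[C:7]1(C)[O:6][CH:4]=[C:3]1c1ccncc1>>C[C:7](C)=[C:3](c1ccncc1)[CH:4]=[O:6]`

Read from left to right, both reactions drawn here are of one class: each is a four-electron ring opening of a 2H-oxete.

What stays the same in both: the starting molecule is a four-membered ring of three carbons and one oxygen, with one carbon-carbon double bond in the ring and two methyl groups on one ring carbon. Going round the ring, C3 is double-bonded to C4, C4 carries a hydrogen and is bonded to O6, O6 is bonded to C7, and C7 holds the two methyl groups and is bonded to C3. The bond changes are shared as well. O6-C7 breaks, and no new pair of atoms becomes bonded. O6-C4 rises to a double bond, C3-C7 rises to a double bond, and C4-C3 drops to a single bond.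

The one thing changed is the group on C3. In the propanoyl member it is a propanoyl group, bonded through its carbonyl carbon. In the 4-pyridyl member it is a pyridine ring, bonded through the carbon across the ring from its nitrogen. C3 has C7, one end of the breaking bond, as a neighbour. Each product is open-chain: C3 carries an aldehyde group made of C4 and O6, the group it started with, and a double bond to C7, which keeps its two methyl groups.

Every barrier below is an electronic energy in the gas phase; both levels are asked on one set of geometries, optimised at B3LYP-D3(BJ)/def2-SVP; for either member a barrier is the height above the reactant at its lowest located minimum; at 1.0 kcal/mol or less a gap counts as too close to call.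

The barriers at B3LYP-D3(BJ)/def2-SVP are 19.7 kcal/mol for the propanoyl member and 23.9 kcal/mol for the 4-pyridyl member; the propanoyl member's is the lower by 4.2 kcal/mol.

The propanoyl member's barrier stands at 18.2 kcal/mol and the 4-pyridyl member's at 22.1 kcal/mol at B3LYP-D3(BJ)/def2-TZVP, a gap of 3.9 kcal/mol with the propanoyl member as the lower.

The change from B3LYP-D3(BJ)/def2-SVP to B3LYP-D3(BJ)/def2-TZVP moves the propanoyl member's barrier by -1.5 kcal/mol and the 4-pyridyl member's by -1.8 kcal/mol; the gap, the 4-pyridyl member's barrier less the propanoyl member's, goes from +4.2 kcal/mol to +3.9 kcal/mol: a move of 0.3 kcal/mol.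

Taking the counted pairs of the class together, 368 pairs of 264 reactions, barriers move by 1.8 kcal/mol in the median, gaps by 0.3 kcal/mol, each taken without its sign; in eight of ten pairs the gap moves by 0.6 kcal/mol at most; counted over the 296 pairs whose gap is called at B3LYP-D3(BJ)/def2-SVP: the same order at B3LYP-D3(BJ)/def2-TZVP in 291, the other order in none, too close to call in 5; this pair is one of those counted.

Where a further pair of the class comes in, the estimate of the gap at B3LYP-D3(BJ)/def2-TZVP is the gap at B3LYP-D3(BJ)/def2-SVP, to within 0.6 kcal/mol in eight cases of ten; a single barrier is another matter: its median move, 1.8 kcal/mol, is at least twice the gap's, 0.3 kcal/mol; these numbers are on the change of level alone, not on how true either level is.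

Here the gap moves by 0.3 kcal/mol and so lies within the 0.6 kcal/mol that eight of ten keep; the propanoyl member has the lower barrier at B3LYP-D3(BJ)/def2-SVP and at B3LYP-D3(BJ)/def2-TZVP alike: the order holds.

How often such an estimate holds was counted on some computed cases of the class; for further cases it may hold less often.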